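`CC(C)[C:6]1=[CH:1][CH:7]=[CH:2][C@@H:9]1[SiH3:5]>>CC(C)[C@@:6]1([SiH3:5])[CH:1]=[CH:7][CH:2]=[CH:9]1`

`F[C:6]1=[CH:1][CH:7]=[CH:2][C@H:9]1[SiH3:5]>>F[C@:6]1([SiH3:5])[CH:1]=[CH:7][CH:2]=[CH:9]1`

As drawn, from left to right, either reaction is a [1,5]-sigmatropic shift of a silyl group around a cyclopentadiene ring.

One group separates the two structures: the isopropyl member carries an isopropyl group on C6, where the fluoro member carries a fluorine atom. Each reactant is a cyclopentadiene ring of five carbons, C6, C1, C7, C2 and C9, drawn with double bonds at C6-C1 and C7-C2. C9 is bonded to C6 and holds a hydrogen and the silyl group, whose silicon is Si5. In both members, Si5-C6 forms and Si5-C9 breaks. C6-C1 drops to a single bond, and so does C7-C2, while C9-C2 and C1-C7 each rise to a double bond. The changed group stands on C6, an atom that takes on the new bond to silicon. Each product is again a cyclopentadiene, and its saturated ring carbon is C6, which holds both the silyl group and the changed group.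

The barriers are given in electronic energy, in the gas phase; which barrier is the lower is said only for gaps over 1.0 kcal/mol; no structure is optimised anew for either level: the geometries are those of B3LYP-D3(BJ)/def2-SVP; the two barriers have the same kind of zero: the reactant at its lowest located minimum.

The isopropyl member's barrier stands at 14.7 kcal/mol and the fluoro member's at 19.8 kcal/mol at B3LYP-D3(BJ)/def2-SVP: the isopropyl member has the lower barrier, by 5.1 kcal/mol.

For the isopropyl member the barrier at ωB97M-V/def2-TZVP is 13.1 kcal/mol, for the fluoro member it is 18.2 kcal/mol; the gap is 5.1 kcal/mol, and the lower barrier is the isopropyl member's.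

The isopropyl member's barrier moves by -1.6 kcal/mol from B3LYP-D3(BJ)/def2-SVP to ωB97M-V/def2-TZVP, the fluoro member's by -1.6 kcal/mol: taken as the fluoro member's barrier less the isopropyl member's, the gap is +5.1 kcal/mol before the change and after, the same to the tenth.

Over 132 counted pairs, made of 107 reactions of this class, the same change of level moves a barrier by 1.8 kcal/mol in the median and a pair's gap by 0.6 kcal/mol, sizes without sign; eight of ten gaps move by 1.0 kcal/mol or less; counted over the 98 pairs whose gap is called at B3LYP-D3(BJ)/def2-SVP: the same order at ωB97M-V/def2-TZVP in 96, the other order in none, too close to call in 2; this pair is among those counted.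

When a further pair of the class is taken up, carry the gap over from B3LYP-D3(BJ)/def2-SVP to ωB97M-V/def2-TZVP unchanged and allow 1.0 kcal/mol, which covers eight cases of ten; a barrier by itself moves by 1.8 kcal/mol in the median, at least twice as far as a gap (0.6 kcal/mol); none of these numbers says how accurate either level is.

This pair's gap moves by 0.0 kcal/mol, within the allowance of 1.0 kcal/mol; the order of the two holds, with the isopropyl member the lower at B3LYP-D3(BJ)/def2-SVP as at ωB97M-V/def2-TZVP.

How often such an estimate holds was counted on some computed cases of the class; for further cases it may hold less often.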